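`[CH3:3][OH:6].CCO[C@H](C)[CH:4]=[O:7]`

Start with what is on the page. C3 is the carbon of methanol; it carries the hydroxyl oxygen O6, which holds H6, and it carries H3. The other partner is an aldehyde: C4 bears the carbonyl oxygen O7, and next to C4 stands a stereocentre with a methyl group and an ethoxy group. No metal and no base appear in the scheme. Drawn with labels, the reaction is `[CH3:3][OH:6].CCO[C@H](C)[CH:4]=[O:7]>>[CH2:3]=[O:6].CCO[C@H](C)[CH2:4][OH:7]`. The step drawn here, read from left to right, is an uncatalysed transfer of two hydrogens from an alcohol to a carbonyl group. H3 goes from C3 to C4, and H6 goes from O6 to O7. So H3-C4 and H6-O7 form, and H3-C3 and O6-H6 break. As drawn, C3-O6 rises to a double bond and C4-O7 drops to a single bond, which leaves formaldehyde on one side and a primary alcohol on the other.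

The forecaster judged that moving H3 between two neutral partners would be costly. The forecaster reasoned that the step would run uphill; it concluded that the transition state should lie late. The forecaster expected H3-C3 to change before H3-C4, since H3 would have to leave before the new bond could take shape. The forecaster reasoned that H6 would cross only once H3 had largely moved; it concluded that the path should run in two stages.

Now to the calculation. What follows is electronic energy at B3LYP-D3(BJ)/def2-SVP in the gas phase, with each barrier counted from the complex of the two partners, wherever nothing else is named. The bond orders are of Wiberg's kind, in the IAO basis and the charges are IAO charges.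

Watch H3 and H6 as they cross. 25% of the way along the stretch of the path in which the bonds change, the electronic energy at B3LYP-D3(BJ)/def2-SVP in the gas phase lies 13.7 kcal/mol above the complex of the two partners; H3-C4 measures 1.74 Å (bond order 0.09), H6-O7 measures 1.53 Å (0.14), H3-C3 measures 1.12 Å (0.85), O6-H6 measures 0.98 Å (0.73).

Where on the stretch does the transition state sit? The transition state comes at 53% of the stretch of the path in which the bonds change. And how far have H3-C4, H6-O7, H3-C3 and O6-H6 got there? The blind forecast that the transition state would be late does not hold: the four forming and breaking bonds have made 52% of their change in bond order at the transition state, on average: by that measure (under 40% early, over 60% late) it is central; where it lies on the way, in per cent of the stretch, is another measure.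

The climb to that saddle comes out as a 33.7 kcal/mol barrier above the complex of the two partners, in electronic energy at ωB97M-V/def2-TZVP//B3LYP-D3(BJ)/def2-SVP in the gas phase. Beside it stands a 28.9 kcal/mol barrier above the complex of the two partners, in electronic energy at B3LYP-D3(BJ)/def2-SVP in the gas phase. The blind forecast of 38.0 kcal/mol for the barrier in electronic energy above the complex of the two partners at B3LYP-D3(BJ)/def2-SVP in the gas phase came out 9.1 kcal/mol too high.

What about H3 itself: does it loosen from C3 ahead of reaching C4? The blind forecast that H3-C3 would change before H3-C4 along the path stays open: the calculation does not settle it. What of the two new bonds, H6-O7 and H3-C4? Along the path H6-O7 and H3-C4 change together. Now the shape of the path. The blind forecast that the path would run in two stages does not hold: along the path the bonds change in one stage.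

Then look at the two old bonds, H3-C3 and O6-H6. 95% of the way along the stretch of the path in which the bonds change, the electronic energy at B3LYP-D3(BJ)/def2-SVP in the gas phase lies 13.9 kcal/mol above the complex of the two partners; H3-C4 measures 1.11 Å (bond order 0.86), H6-O7 measures 0.98 Å (0.76), H3-C3 measures 1.84 Å (0.07), O6-H6 measures 1.64 Å (0.11). The point at 95% of that stretch is not the path's end: its energy stands 12.2 kcal/mol above the minimum at the product end of the path. The step comes with a reaction energy that comes to 1.7 kcal/mol between the minima at the two ends of the path, in electronic energy at B3LYP-D3(BJ)/def2-SVP in the gas phase.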